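Which bonds have to be made and broken among the labelled atoms of `[CH:4]#[N+:9][CH2-:8].C=CC(=O)[CH:1]=[CH2:3]>>C=CC(=O)[C@H:1]1[CH:4]=[N:9][CH2:8][CH2:3]1`?

As drawn, from left to right, this step is a 1,3-dipolar cycloaddition of a nitrile ylide to an alkene.

C4-C1 and C8-C3 are the two new bonds on the product side. No pair of atoms comes apart, and C1-C3 drops to a single bond. The carbon-nitrogen triple bond of the left-hand molecule appears as a double bond on the right.

What are the molecules on each side? On the left stands `[CH:4]#[N+:9][CH2-:8]`, with a plus charge on N9 and a minus charge on C8. Beside it stands `C=CC(=O)[CH:1]=[CH2:3]`, a ketone with a vinyl group on each side of its carbonyl carbon. On the right stands `C=CC(=O)[C@H:1]1[CH:4]=[N:9][CH2:8][CH2:3]1`, a neutral five-membered ring of C1, C4, N9, C8 and C3.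

What sits at the reacting atoms? C1 carries the carbonyl group and one hydrogen, and in the product it is a stereocentre. C3 is a methylene end with two hydrogens. C4 carries one hydrogen and C8 two.

Electronic energies in the gas phase are used throughout; each reaction energy is taken between the separate, relaxed molecules of the two sides; only the level of the energy changes: the geometries are those of B3LYP-D3(BJ)/def2-SVP. For this step the calculation gives a reaction energy of -69.2 kcal/mol at B3LYP-D3(BJ)/def2-SVP and of -75.6 kcal/mol at ωB97M-V/def2-TZVP: a shift of -6.4 kcal/mol. Among the 262 steps counted for this class, the median shift is -6.6 kcal/mol, with eight of ten between -7.9 kcal/mol and -5.8 kcal/mol; this step is among those counted and lies inside that span. For a further step in this class, the estimate of the reaction energy at ωB97M-V/def2-TZVP is the value at B3LYP-D3(BJ)/def2-SVP less 6.6 kcal/mol, with a margin of 1.3 kcal/mol, that span's farthest reach from its median; such a margin covers the move from one level to the other and says nothing of the error left at the second. This step by the rule: -69.2 kcal/mol less 6.6 kcal/mol comes to -75.8 kcal/mol, against -75.6 kcal/mol at ωB97M-V/def2-TZVP; the difference, 0.2 kcal/mol, is inside the margin.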